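The question is how high the barrier stands and what the transition state looks like when the two molecules of `ClC=[C:1]=[O:5].CO[CH:9]=[C:4]=O>>CO[C@@H:9]1/[C:1](=C\Cl)[O:5][C:4]1=O` join. The forecaster thought that the carbon-oxygen double bond of one molecule would add across the carbon-carbon double bond of the other.

As drawn, from left to right, this step is a [2+2] cycloaddition of two ketenes to a 4-alkylidene beta-lactone (the diketene type).

Partner A is `[O:5]=[C:1]=CCl`, which bears C1 and O5, and partner B is `CO[CH:9]=[C:4]=O`, which bears C4 and C9. In each partner a central carbon, C1 or C4, is double-bonded to oxygen and to a terminal carbon. Partner A carries a chlorine atom on the carbon next to C1, and partner B carries a methoxy group on C9. Two bonds form, C9-C1 and C4-O5, and the drawn product holds C9, C1, O5 and C4 in one ring. C9-C4 and C1-O5 each drop to a single bond. The chlorine-bearing carbon stays outside the ring, joined to C1 by a double bond, and C4 keeps its second oxygen as a carbonyl group.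

The forecaster reasoned that the methoxy group should make C9 the nucleophilic end of partner B, but mistook the cause: C9 is that end because of the ketene's own polarisation, not because of the methoxy group. It reasoned that the chloro group should make C1 strongly electrophilic. The step should then begin with the attack of C9 on C1, and the charge building on O5 should then be captured by C4. The forecaster concluded that the two bond formations would be very unequal. It guessed that C9-C1 would be fairly advanced at the transition state, while C4-O5 would still be a weak contact and clearly the longer of the two. The forecaster reasoned that the favourable pairing of the two groups should help the barrier, while the cost of joining two molecules and closing the ring should work against it. The forecaster pictured the ketene fragments as only partly bent. It concluded that the transition state would sit at a central position between reactants and product.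

The lengths of the two new bonds are the first thing to settle. The optimised structure has a C9-C1 distance of 2.08 Å at the transition state; the forecast of 2.05 Å for C9-C1 is 0.03 Å shorter than the calculated value and counts as a hit. The other new bond shows a C4-O5 distance of 2.30 Å. The forecast of 2.45 Å for C4-O5 is 0.15 Å longer than the calculated value and counts as a hit. The ring at the end of the path has a C9-C1 distance of 1.52 Å at the product end of the path and a C4-O5 distance of 1.40 Å.

How far have the bonds come at the saddle point? Charges are IAO charges and bond orders are Wiberg bond orders in the IAO basis, at B3LYP-D3(BJ)/def2-SVP. The two new bonds carry a C9-C1 bond order of 0.33 at the transition state and a C4-O5 bond order of 0.14. The two bonds drawn double in the partners carry a C9-C4 bond order of 1.31 and a C1-O5 bond order of 1.67. Expressed as progress, C9-C1 stands at 34% of its change in bond order, and C4-O5 stands at 14% of its change in bond order. On average the two forming bonds stand at 24% of their change in bond order. The blind forecast that the transition state would be central does not hold: this is an early transition state. As for the course of the path, the path has a single stage, and along the path C4-O5 lags behind C9-C1.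

For the energies, what follows is free energy (low modes after Grimme, 1 M) at ωB97M-V/def2-TZVP on geometries from B3LYP-D3(BJ)/def2-SVP in the gas phase wherever nothing else is named, with each barrier counted from the complex of the two partners. The frontier orbitals come first. Partner B offers the HOMO of partner B at -5.7 eV at B3LYP-D3(BJ)/def2-SVP, and partner A offers the LUMO of partner A at -2.2 eV at B3LYP-D3(BJ)/def2-SVP. The other pairing has partner A with the HOMO of partner A at -6.6 eV at B3LYP-D3(BJ)/def2-SVP and partner B with the LUMO of partner B at -1.7 eV at B3LYP-D3(BJ)/def2-SVP. The gap from the HOMO of partner B to the LUMO of partner A at B3LYP-D3(BJ)/def2-SVP, 3.5 eV, is smaller than the gap from the HOMO of partner A to the LUMO of partner B at B3LYP-D3(BJ)/def2-SVP, 4.8 eV. Each partner must be distorted to reach the transition state, and the electronic distortion energy of partner A at B3LYP-D3(BJ)/def2-SVP in the gas phase, 13.2 kcal/mol, is larger than that of partner B, 11.3 kcal/mol. The partners in contact contribute an electronic interaction energy of -17.6 kcal/mol between the two distorted partners at the transition state at B3LYP-D3(BJ)/def2-SVP in the gas phase. On the electronic side, the 13.2 kcal/mol of electronic energy to distort partner A, the 11.3 kcal/mol of electronic energy to distort partner B and the electronic interaction energy of -17.6 kcal/mol between them add up to the barrier of 6.9 kcal/mol in electronic energy above the separated molecules at B3LYP-D3(BJ)/def2-SVP in the gas phase. For the step as a whole, the calculation gives a reaction energy in free energy (low modes after Grimme, 1 M) between the minima at the two ends of the path at ωB97M-V/def2-TZVP//B3LYP-D3(BJ)/def2-SVP in the gas phase that comes to -34.6 kcal/mol. The height asked for in the question is a barrier in free energy (low modes after Grimme, 1 M) above the complex of the two partners at ωB97M-V/def2-TZVP//B3LYP-D3(BJ)/def2-SVP in the gas phase that comes to 16.0 kcal/mol. The blind forecast of 24.0 kcal/mol for the barrier in free energy (low modes after Grimme, 1 M) above the complex of the two partners at ωB97M-V/def2-TZVP//B3LYP-D3(BJ)/def2-SVP in the gas phase lies 8.0 kcal/mol over the calculated value.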